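`C1CCC([C:4](/[CH:2]=[CH:5]\[CH3:8])=[O:3])C1`

A: Start with the drawing. The methyl carbon C8 sits on C5, C5 is double-bonded to C2, and C2 is joined to the carbonyl carbon C4. C4 carries the oxygen O3 and a cyclopentyl group. H8 is one of the three hydrogens on C8.

B: Write the step out.

A: `C1CCC([C:4](/[CH:2]=[CH:5]\[CH3:8])=[O:3])C1>>C1CCC(/[C:4](=[CH:2]/[CH:5]=[CH2:8])[OH:3])C1`

A: As drawn, from left to right, this step is a [1,5] sigmatropic shift of hydrogen from a methyl group, cis to the carbonyl group, to the oxygen of an enone or enal, giving a dienol.

B: Which bonds must change?

A: H8-O3 forms and H8-C8 breaks. C8-C5 rises to a double bond and C5-C2 drops to a single bond. C2-C4 rises to a double bond and C4-O3 drops to a single bond. The cyclopentyl group stays on C4, and one molecule goes in and one comes out.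

B: How would the climb look from the structures alone?

A: The forecaster pictured the hydrogen shared between carbon and oxygen at the saddle point. It reasoned that the carbon-hydrogen bond must be largely broken while the new oxygen-hydrogen bond is only partly formed. It argued that oxygen as the acceptor should lower the barrier somewhat. The cyclopentyl group would stay a passive spectator.

B: And the product?

A: The forecaster reasoned that turning a ketone into its enol should cost energy. The extended conjugation of the diene with the hydroxyl group should pay a part of that back. The forecaster concluded that the step should be moderately endothermic.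

B: Now the calculation, with its convention stated.

A: Unless the sentence names something else, read every energy as electronic energy at ωB97M-V/def2-TZVP on geometries from B3LYP-D3(BJ)/def2-SVP in the gas phase and every barrier as measured from the reactant at its lowest located minimum. The saddle point stands at a barrier of 32.0 kcal/mol in electronic energy above the reactant at its lowest located minimum at ωB97M-V/def2-TZVP//B3LYP-D3(BJ)/def2-SVP in the gas phase.

A: The blind forecast of 37.0 kcal/mol for the barrier in electronic energy above the reactant at its lowest located minimum at ωB97M-V/def2-TZVP//B3LYP-D3(BJ)/def2-SVP in the gas phase was 5.0 kcal/mol too high.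

B: Where else can the count start?

A: The path itself offers a barrier of 31.2 kcal/mol in electronic energy above the minimum at the reactant end of the path at ωB97M-V/def2-TZVP//B3LYP-D3(BJ)/def2-SVP in the gas phase.

B: And other levels on the same geometries?

A: The barrier in electronic energy above the reactant at its lowest located minimum in the gas phase, always with the saddle point and the minima on both sides as optimised at B3LYP-D3(BJ)/def2-SVP, comes to 30.1 kcal/mol at B3LYP-D3(BJ)/def2-SVP, 34.6 kcal/mol at M06-2X/6-31G(d), 32.0 kcal/mol at ωB97X-D/def2-SVP and 32.0 kcal/mol at ωB97M-V/def2-TZVP. Going from B3LYP-D3(BJ)/def2-SVP to M06-2X/6-31G(d)//B3LYP-D3(BJ)/def2-SVP, in electronic energy in the gas phase, raises the barrier, counted from the reactant at its lowest located minimum, by 4.5 kcal/mol. Likewise, going from B3LYP-D3(BJ)/def2-SVP to ωB97X-D/def2-SVP//B3LYP-D3(BJ)/def2-SVP, in electronic energy in the gas phase, raises the barrier, counted from the reactant at its lowest located minimum, by 1.9 kcal/mol.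

B: Where does the step lead?

A: The step shows a 10.9 kcal/mol reaction energy in electronic energy between the minima at the two ends of the path at B3LYP-D3(BJ)/def2-SVP in the gas phase. It also shows a 10.6 kcal/mol reaction energy in electronic energy between the minima at the two ends of the path at ωB97M-V/def2-TZVP//B3LYP-D3(BJ)/def2-SVP in the gas phase. The dienol stands at a 10.2 kcal/mol reaction energy in electronic energy between the reactant and the product, each at its lowest located minimum at ωB97M-V/def2-TZVP//B3LYP-D3(BJ)/def2-SVP in the gas phase. The blind forecast of 8.0 kcal/mol for the reaction energy in electronic energy between the reactant and the product, each at its lowest located minimum at ωB97M-V/def2-TZVP//B3LYP-D3(BJ)/def2-SVP in the gas phase was 2.2 kcal/mol too low.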